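Start with the drawing: `FC(F)[CH2:9][OH:4].C/[N:3]=[CH:8]/C1CC1>>FC(F)[CH:9]=[O:4].C[NH:3][CH2:8]C1CC1`. C9 carries the hydroxyl group, H9 and a difluoromethyl group. The imine has a methyl group on N3 and a cyclopropyl ring on C8. H9-C8 and H4-N3 form, while H9-C9 and O4-H4 break; C9-O4 rises to a double bond and C8-N3 drops to a single bond.

As drawn, from left to right, this step is an uncatalysed transfer of two hydrogens from an alcohol to an imine.

From these structures one would expect both hydrogens to pass in one tightly organised step with no catalyst or metal to help. The forecaster reasoned that the difluoromethyl group should make H9 a poorer hydride and raise the barrier. The methyl group on N3 should make that nitrogen a somewhat better proton acceptor. The forecaster thought that the two fluorines should destabilise the aldehyde; it also reasoned that the cyclopropyl ring should stabilise the imine. Both effects would push the reaction energy up.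

How high is the climb? Unless something else is named, an energy here is an electronic energy at ωB97M-V/def2-TZVP on geometries from B3LYP-D3(BJ)/def2-SVP in the gas phase and a barrier is counted from the separated molecules. The calculation gives a 28.1 kcal/mol barrier above the separated molecules, in electronic energy at ωB97M-V/def2-TZVP//B3LYP-D3(BJ)/def2-SVP in the gas phase. The blind forecast of 45.0 kcal/mol for the barrier in electronic energy above the separated molecules at ωB97M-V/def2-TZVP//B3LYP-D3(BJ)/def2-SVP in the gas phase proved 16.9 kcal/mol too high.

Now the vibrations come in, and the same saddle point shows a 27.0 kcal/mol barrier above the separated molecules, in electronic energy with zero-point energy at ωB97M-V/def2-TZVP//B3LYP-D3(BJ)/def2-SVP in the gas phase. One step further stands a 26.3 kcal/mol barrier above the separated molecules, in enthalpy at ωB97M-V/def2-TZVP//B3LYP-D3(BJ)/def2-SVP in the gas phase. Then comes a 39.9 kcal/mol barrier above the separated molecules, in free energy (harmonic, 1 atm) at ωB97M-V/def2-TZVP//B3LYP-D3(BJ)/def2-SVP in the gas phase. The treatment of low modes after Grimme places the entropy of each vibration between that of a harmonic oscillator and that of a free rotor, the softer the vibration the closer to the rotor, while zero-point energy and enthalpy stay harmonic. That treatment yields a 40.4 kcal/mol barrier above the separated molecules, in free energy (low modes after Grimme, 1 atm) at ωB97M-V/def2-TZVP//B3LYP-D3(BJ)/def2-SVP in the gas phase. The standard state is the last choice here, and it gives a 38.0 kcal/mol barrier above the separated molecules, in free energy (harmonic, 1 M) at ωB97M-V/def2-TZVP//B3LYP-D3(BJ)/def2-SVP in the gas phase and a 38.5 kcal/mol barrier above the separated molecules, in free energy (low modes after Grimme, 1 M) at ωB97M-V/def2-TZVP//B3LYP-D3(BJ)/def2-SVP in the gas phase.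

Now the method changes, and on the geometries optimised at B3LYP-D3(BJ)/def2-SVP, the saddle point's and those of the minima on both sides, the barrier in electronic energy above the separated molecules in the gas phase comes to 16.7 kcal/mol at B3LYP-D3(BJ)/def2-SVP, 25.3 kcal/mol at B3LYP/6-31G(d), 28.9 kcal/mol at M06-2X/def2-TZVP, 26.0 kcal/mol at ωB97X-D/def2-TZVP and 28.1 kcal/mol at ωB97M-V/def2-TZVP. Method by method, set against B3LYP-D3(BJ)/def2-SVP, B3LYP/6-31G(d)//B3LYP-D3(BJ)/def2-SVP raises the barrier, counted from the separated molecules, by 8.6 kcal/mol; both barriers are in electronic energy in the gas phase. For the next method, set against B3LYP-D3(BJ)/def2-SVP, M06-2X/def2-TZVP//B3LYP-D3(BJ)/def2-SVP raises the barrier, counted from the separated molecules, by 12.2 kcal/mol; both barriers are in electronic energy in the gas phase. And for the third, set against B3LYP-D3(BJ)/def2-SVP, ωB97X-D/def2-TZVP//B3LYP-D3(BJ)/def2-SVP raises the barrier, counted from the separated molecules, by 9.3 kcal/mol; both barriers are in electronic energy in the gas phase.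

Continuum solvent comes in at the end. At B3LYP-D3(BJ)/def2-SVP, in electronic energy, a conductor-like polarizable continuum model of acetonitrile in place of the gas phase moves the barrier, counted from the separated molecules, by 0.9 kcal/mol: the two values count as about the same. Next, at B3LYP-D3(BJ)/def2-SVP, in electronic energy, the SMD (solvation model based on density) continuum model of acetonitrile in place of the gas phase moves the barrier, counted from the separated molecules, by 1.0 kcal/mol: the two values count as about the same. Two further models complete the set. At B3LYP-D3(BJ)/def2-SVP, in electronic energy, a conductor-like polarizable continuum model of toluene in place of the gas phase moves the barrier, counted from the separated molecules, by 0.5 kcal/mol: the two values count as about the same. In the same way, at B3LYP-D3(BJ)/def2-SVP, in electronic energy, the SMD (solvation model based on density) continuum model of toluene in place of the gas phase moves the barrier, counted from the separated molecules, by 0.6 kcal/mol: the two values count as about the same.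

Where does the step lead? The path ends with a reaction energy that comes to 13.5 kcal/mol between the minima at the two ends of the path, in electronic energy at ωB97M-V/def2-TZVP//B3LYP-D3(BJ)/def2-SVP in the gas phase. The geometry's own method shows a reaction energy that comes to 14.5 kcal/mol between the minima at the two ends of the path, in electronic energy at B3LYP-D3(BJ)/def2-SVP in the gas phase. The separated molecules show a reaction energy that comes to 6.9 kcal/mol between the separate, relaxed molecules of the two sides, in electronic energy at ωB97M-V/def2-TZVP//B3LYP-D3(BJ)/def2-SVP in the gas phase. The blind forecast of 2.0 kcal/mol for the reaction energy in electronic energy between the separate, relaxed molecules of the two sides at ωB97M-V/def2-TZVP//B3LYP-D3(BJ)/def2-SVP in the gas phase proved 4.9 kcal/mol too low.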